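`[F:8][C:9][Cl:5].C[SiH:3](C)c1ccccc1`

Carbon C9 carries one fluorine, F8, and one chlorine, Cl5, and no hydrogen. Silicon Si3 carries two methyl groups, a phenyl ring and one hydrogen, H3. The step as drawn is `[F:8][C:9][Cl:5].C[SiH:3](C)c1ccccc1>>C[Si:3](C)(c1ccccc1)[C@@H:9]([F:8])[Cl:5]`. The step drawn here, read from left to right, is an insertion of a singlet carbene into the Si-H bond of a hydrosilane. Comparing the two sides, two bonds form, C9-Si3 and C9-H3, and one breaks, Si3-H3, so H3 passes from Si3 to C9. The two methyl groups and the phenyl ring stay on Si3 throughout the drawing. In the product, C9 holds four different atoms: F8, Cl5, the former H3 and Si3.

The saddle point and the minima on both sides were optimised at B3LYP-D3(BJ)/def2-SVP in gas phase, and every other level below is a single point on those structures. Three questions are open. How high is the saddle point at the level of the optimisation? How much does that figure depend on the point it is counted from? How far does the number differ from level to level? Unless the sentence names something else, read every energy as electronic energy at B3LYP-D3(BJ)/def2-SVP in the gas phase and every barrier as measured from the separated molecules.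

For the saddle point the calculation gives a barrier that comes to 1.6 kcal/mol in electronic energy above the separated molecules at B3LYP-D3(BJ)/def2-SVP in the gas phase. The step as a whole comes out with a reaction energy that comes to -75.4 kcal/mol in electronic energy between the separate, relaxed molecules of the two sides at B3LYP-D3(BJ)/def2-SVP in the gas phase. Ahead of the saddle point the two molecules meet in a complex, and for the climb out of it the computed value is a barrier that comes to 5.6 kcal/mol in electronic energy above the complex of the two partners at B3LYP-D3(BJ)/def2-SVP in the gas phase. Counted from the complex of the two partners the barrier in electronic energy at B3LYP-D3(BJ)/def2-SVP in the gas phase is 4.0 kcal/mol higher than counted from the separated molecules. The depth of the complex is no sharp number here: in a double-zeta basis close partners borrow each other's basis functions, and that lowers both the complex and the transition state by a few kcal/mol against the separated molecules.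

What do the other levels give on the same structures? One single point changes the basis set alone. Its value for the saddle point is a barrier that comes to 1.9 kcal/mol in electronic energy above the separated molecules at B3LYP-D3(BJ)/6-31G(d)//B3LYP-D3(BJ)/def2-SVP in the gas phase. From the complex, the same single point yields a barrier that comes to 5.9 kcal/mol in electronic energy above the complex of the two partners at B3LYP-D3(BJ)/6-31G(d)//B3LYP-D3(BJ)/def2-SVP in the gas phase. For the whole step it returns a reaction energy that comes to -74.2 kcal/mol in electronic energy between the separate, relaxed molecules of the two sides at B3LYP-D3(BJ)/6-31G(d)//B3LYP-D3(BJ)/def2-SVP in the gas phase. Set against B3LYP-D3(BJ)/def2-SVP, B3LYP-D3(BJ)/6-31G(d)//B3LYP-D3(BJ)/def2-SVP moves the barrier, counted from the separated molecules, by 0.3 kcal/mol: the two values count as about the same; both barriers are in electronic energy in the gas phase.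

The remaining single point changes both the density functional and the basis set. On the saddle point it arrives at a barrier that comes to 2.8 kcal/mol in electronic energy above the separated molecules at M06-2X/def2-TZVP//B3LYP-D3(BJ)/def2-SVP in the gas phase. The step as a whole then stands at a reaction energy that comes to -74.8 kcal/mol in electronic energy between the separate, relaxed molecules of the two sides at M06-2X/def2-TZVP//B3LYP-D3(BJ)/def2-SVP in the gas phase. Set against B3LYP-D3(BJ)/def2-SVP, M06-2X/def2-TZVP//B3LYP-D3(BJ)/def2-SVP raises the barrier, counted from the separated molecules, by 1.2 kcal/mol; both barriers are in electronic energy in the gas phase.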